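How far does the barrier of the step `CC(C)/[CH:9]=[S+:5]/[O-:1].C/[CH:4]=[CH:6]\CC#N>>CC(C)[C@@H:9]1[S:5][O:1][C@H:6](CC#N)[C@@H:4]1C` differ from level to level, with single points on the structures of one optimisation?

Two bonds have to be made. C9-C4 forms, joining the carbon that carries the isopropyl group to the alkene carbon that carries the methyl group. O1-C6 forms, joining the oxygen to the alkene carbon that carries the cyanomethyl group. C9-S5 drops to a single bond, and C4-C6 drops to a single bond. Nothing in the drawing breaks apart, and the product holds a ring of five atoms: C9, S5, O1, C6 and C4.

The step drawn here, read from left to right, is a 1,3-dipolar cycloaddition of a sulfine (a thiocarbonyl oxide) to an alkene. This sulfine has two forms, and this step starts from the one with the larger group on carbon across from the oxygen; its barrier and reaction energy count from that form alone.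

At the saddle point the reacting atoms form a ring of five atoms, and its shape is endo, with the methyl group as the reference group. This saddle point and the minima on both sides were optimised at B3LYP-D3(BJ)/def2-SVP, and every other level is a single point on those structures. What does going to each other level do to the barrier? What value does each level then give? And what reaction energy belongs to each level?

The setting, unless another is named: electronic energy, B3LYP-D3(BJ)/def2-SVP, the gas phase, with a barrier measured from the separated molecules.

Changing the basis set comes up first: from B3LYP-D3(BJ)/def2-SVP to B3LYP-D3(BJ)/6-31G(d)//B3LYP-D3(BJ)/def2-SVP the barrier, counted from the separated molecules, moves by 0.5 kcal/mol: the two values count as about the same; both barriers are in electronic energy in the gas phase. For the next single point, from B3LYP-D3(BJ)/def2-SVP to M06-2X/6-311+G(d,p)//B3LYP-D3(BJ)/def2-SVP the barrier, counted from the separated molecules, rises by 4.4 kcal/mol; both barriers are in electronic energy in the gas phase. For the third, from B3LYP-D3(BJ)/def2-SVP to M06-2X/6-31G(d)//B3LYP-D3(BJ)/def2-SVP the barrier, counted from the separated molecules, rises by 2.6 kcal/mol; both barriers are in electronic energy in the gas phase. For the fourth, from B3LYP-D3(BJ)/def2-SVP to PBE0-D3(BJ)/def2-SVP//B3LYP-D3(BJ)/def2-SVP the barrier, counted from the separated molecules, moves by 0.0 kcal/mol: the two values count as about the same; both barriers are in electronic energy in the gas phase. And for the fifth, from B3LYP-D3(BJ)/def2-SVP to ωB97X-D/def2-TZVP//B3LYP-D3(BJ)/def2-SVP the barrier, counted from the separated molecules, rises by 14.3 kcal/mol; both barriers are in electronic energy in the gas phase.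

With the shifts in hand, the barriers themselves come next, in the same order of levels: one set of structures, the saddle point and the minima on both sides as optimised at B3LYP-D3(BJ)/def2-SVP, gives a barrier in electronic energy above the separated molecules in the gas phase of 7.3 kcal/mol at B3LYP-D3(BJ)/def2-SVP, 7.8 kcal/mol at B3LYP-D3(BJ)/6-31G(d), 11.7 kcal/mol at M06-2X/6-311+G(d,p), 9.9 kcal/mol at M06-2X/6-31G(d), 7.3 kcal/mol at PBE0-D3(BJ)/def2-SVP and 21.6 kcal/mol at ωB97X-D/def2-TZVP.

Now the reaction energies, in that order again. Forming the ring from the two molecules comes with a -45.9 kcal/mol reaction energy at B3LYP-D3(BJ)/def2-SVP in the gas phase, in electronic energy, between the separate, relaxed molecules of the two sides and a -44.5 kcal/mol reaction energy at B3LYP-D3(BJ)/6-31G(d)//B3LYP-D3(BJ)/def2-SVP in the gas phase, in electronic energy, between the separate, relaxed molecules of the two sides. The calculation then places a -50.1 kcal/mol reaction energy at M06-2X/6-311+G(d,p)//B3LYP-D3(BJ)/def2-SVP in the gas phase, in electronic energy, between the separate, relaxed molecules of the two sides beside a -54.9 kcal/mol reaction energy at M06-2X/6-31G(d)//B3LYP-D3(BJ)/def2-SVP in the gas phase, in electronic energy, between the separate, relaxed molecules of the two sides. The remaining two entries are a -52.8 kcal/mol reaction energy at PBE0-D3(BJ)/def2-SVP//B3LYP-D3(BJ)/def2-SVP in the gas phase, in electronic energy, between the separate, relaxed molecules of the two sides and a -33.8 kcal/mol reaction energy at ωB97X-D/def2-TZVP//B3LYP-D3(BJ)/def2-SVP in the gas phase, in electronic energy, between the separate, relaxed molecules of the two sides.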